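For the step `C[C:2]1=[C:3](c2ncco2)[O:1][C:4](=[O:9])[C:8]1=[O:7]>>C[C:2]([C:3](c1ncco1)=[O:1])=[C:8]=[O:7].[C-:4]#[O+:9]`, how high is the barrier and what does the transition state look like?

On seeing the structures the forecaster thought that C4 would detach from both its neighbours at once and leave with O9, while the rest of the ring would unfold into an open chain. The step drawn here, read from left to right, is a loss of carbon monoxide from a furan-2,3-dione to an alpha-oxoketene. The drawn reactant is a five-membered ring. In it C4 carries O9 and is bonded to O1 and C8, C8 carries O7, C2 bears the methyl group and C3 bears the oxazole ring. The bonds O1-C4 and C4-C8 break, no bond forms, and C4 and O9 leave as carbon monoxide.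

The forecaster reasoned that the bond between the carbonyl carbons C4 and C8 should be weak from the start and should stretch the further of the two. It expected the ester-type bond O1-C4 to be extended less, with the lone pairs of O1 passing into the carbonyl to C3 and the oxazole ring taking up the conjugation. The forecaster judged that both bonds would have to be largely broken before the ketene and the acyl conjugation could give anything back, and that the pull of releasing a stable diatomic molecule should keep the barrier beneath the range of simple bond homolysis. With one bond partly broken and the other largely broken, the forecaster concluded that the transition state would be central.

Geometry comes first. The saddle point has a single imaginary frequency of 212i cm-1. The ring oxygen side starts with O1-C4 at 1.39 Å at the reactant end of the path and arrives at O1-C4 at 2.12 Å at the transition state. The forecast of 1.75 Å for O1-C4 is 0.37 Å shorter than the calculated value. On the carbonyl side the path runs from C4-C8 at 1.55 Å at the reactant end of the path to C4-C8 at 2.13 Å at the transition state. The forecast of 2.05 Å for C4-C8 is 0.08 Å shorter than the calculated value and counts as a hit. The guess that C4-C8 would stretch the further of the two does not hold: at the transition state O1-C4 has lengthened more.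

By bond order is meant the Wiberg bond order in the IAO basis, by charge the IAO charge, at B3LYP-D3(BJ)/def2-SVP. The two breaking bonds show an O1-C4 bond order of 0.21 at the transition state and a C4-C8 bond order of 0.31. The departing unit has a C4-O9 bond order of 2.41. The ketene end of the chain has a C8-C2 bond order of 1.43 and a C8-O7 bond order of 1.97. The acyl end has an O1-C3 bond order of 1.57 and a C2-C3 bond order of 1.18. O1-C4 stands at 79% of its change in bond order, and C4-C8 stands at 64% of its change in bond order. On average the two breaking bonds stand at 72% of their change in bond order. The blind forecast that the transition state would be central does not hold: the saddle point is late.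

Along the path C4-C8 lags behind O1-C4. Of the stretching of the two breaking bonds in the imaginary mode, C4-C8 makes up 64%. The path has a single stage, with a synchronicity of 0.90 at the transition state. Three ring atoms carry the charges to look at. The path has O1 with a charge of -0.31 e at the reactant end of the path and O1 with a charge of -0.41 e at the transition state. Next stands C4 with a charge of 0.47 e at the reactant end of the path, then C4 with a charge of 0.26 e at the transition state. The third atom is C8 with a charge of 0.29 e at the reactant end of the path, then C8 with a charge of 0.43 e at the transition state.

Now the energy. What follows is free energy (harmonic, 1 M) at ωB97X-D/def2-SVP on geometries from B3LYP-D3(BJ)/def2-SVP in the gas phase wherever nothing else is named, with each barrier counted from the minimum at the reactant end of the path. The step as drawn has a reaction energy in free energy (harmonic, 1 M) between the minima at the two ends of the path at ωB97X-D/def2-SVP//B3LYP-D3(BJ)/def2-SVP in the gas phase that comes to 15.4 kcal/mol. The climb is the last question. With the saddle point and the minima on both sides kept as optimised at B3LYP-D3(BJ)/def2-SVP, the barrier in free energy (harmonic, 1 M) above the minimum at the reactant end of the path in the gas phase comes to 29.5 kcal/mol at B3LYP-D3(BJ)/def2-SVP, 26.0 kcal/mol at B3LYP-D3(BJ)/def2-TZVP, 30.6 kcal/mol at M06-2X/6-31G(d), 29.7 kcal/mol at ωB97X-D/6-311+G(d,p) and 34.2 kcal/mol at ωB97X-D/def2-SVP. The blind forecast of 30.0 kcal/mol for the barrier in free energy (harmonic, 1 M) above the minimum at the reactant end of the path at ωB97X-D/def2-SVP//B3LYP-D3(BJ)/def2-SVP in the gas phase lies 4.2 kcal/mol under the calculated value. For steps of this kind the more reliable ωB97M-V/def2-TZVP puts the reaction energy about 8 kcal/mol lower than ωB97X-D/def2-SVP does, which would make it about +7 kcal/mol in free energy for this step.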